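`[H]/N=[CH:8]/[NH:1][C:3](N)=[O:4]`

The bonds change in a ring of four atoms at the saddle point, C8, N1, C3 and O4, in this step: `[H]/N=[CH:8]/[NH:1][C:3](N)=[O:4]>>[H]/N=[CH:8]/[O:4]/[C:3](N)=[N:1]/[H]`. The steps classed with this one are steps that start from one molecule, taken from two public data sets and computed anew; they share one pattern of bonds with it: a carbon-oxygen bond forms, a carbon-nitrogen bond breaks, a carbon-nitrogen single bond becomes a double bond and a carbon-oxygen double bond becomes a single bond. In the steps of one class the same bonds change and the same ones share an atom; the members have at most 10 non-hydrogen atoms.

The reactant is an open-chain urea. C3 is its carbonyl carbon: it has a double bond to O4, a single bond to an amino group and a single bond to N1, which makes three heteroatom neighbours. O4 is terminal and bonded to C3 alone. N1 carries one hydrogen and links C3 to C8. C8 belongs to an iminomethyl group: it carries one hydrogen, the single bond to N1 and a double bond to an unlabelled imine nitrogen, and that nitrogen has a hydrogen of its own. Along the chain, C8 and O4 are connected through N1 and C3. Neither structure carries a formal charge.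

In this step, C8-O4 forms and N1-C8 breaks, which places the iminomethyl group on O4. In the same step, N1-C3 rises to a double bond and C3-O4 drops to a single bond. The product is an open chain with O4 as a bridging oxygen between C3 and C8. C8 now bears O4 where it bore N1, and N1 is an imine nitrogen with a double bond to C3 and one hydrogen.

The two barriers are taken from the minimum at the reactant end of the path; one level serves throughout, B3LYP-D3(BJ)/def2-SVP, for geometries and harmonic frequencies too; free energies are for an ideal gas at 1 atm, 298.15 K; in this class one molecule passes through the saddle point. A free energy of activation holds more than the electronic barrier: the changes in zero-point energy and thermal enthalpy, and the entropy change times minus the temperature. This step has an electronic barrier of 63.2 kcal/mol; in free energy it stands at 61.0 kcal/mol: a correction of -2.2 kcal/mol. 111 of this class's steps give a median correction of -2.3 kcal/mol; their middle four fifths span -3.1 kcal/mol to -1.1 kcal/mol; the step told here lies inside that range. Taking 2.3 kcal/mol off the electronic barrier of each of these steps gave the one in free energy to within 1.2 kcal/mol in at least four cases in five: the margin to keep. Tried on this step: 63.2 kcal/mol with 2.3 kcal/mol taken off comes to 60.9 kcal/mol; the calculation gives 61.0 kcal/mol: 0.1 kcal/mol off, inside the margin.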